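Which new bond changes first as the two molecules of this step meet, `CC(C)[C:9]#[N+:5][O-:4].C[C:6](c1ncco1)=[S:7]>>CC(C)[C:9]1=[N:5][O:4][C@@:6](C)(c2ncco2)[S:7]1`?

The step drawn here, read from left to right, is a 1,3-dipolar cycloaddition of a nitrile oxide to a thiocarbonyl group. Partner A is `CC(C)[C:9]#[N+:5][O-:4]`, which bears O4, N5 and C9, and partner B is `C[C:6](=[S:7])c1ncco1`, which bears C6 and S7.

In partner A, C9 carries the isopropyl group and is triply bonded to N5, which bears a formal positive charge and is joined to O4, the atom with the formal negative charge. In partner B, C6 carries a methyl group and a five-membered ring holding nitrogen and oxygen, and it is doubly bonded to S7. Two bonds form, C9-S7 and O4-C6, and these close a new five-membered ring of C9, N5, O4, C6 and S7. S7-C6 drops to a single bond, and C9-N5 drops to a double bond.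

The drawing leaves several matters open. How far has each new bond come at the transition state? Which partner gives electrons, and what does it cost to bend each one into shape? How high is the barrier, and where does the step end?

The optimised saddle point, with a single imaginary frequency of 285i cm-1, has lengths of 2.36 Å for C9-S7 and 2.43 Å for O4-C6 at the transition state. To put a figure on progress, by bond order is meant the Wiberg bond order in the IAO basis, by charge the IAO charge, at B3LYP-D3(BJ)/def2-SVP. The saddle point carries C9-S7 with a bond order of 0.32 at the transition state and O4-C6 with a bond order of 0.18. Within each partner, the same structure has C9-N5 with a bond order of 2.13 and S7-C6 with a bond order of 1.53. C9-S7 stands at 31% of its change in bond order, and O4-C6 stands at 19% of its change in bond order. On average the two forming bonds stand at 25% of their change in bond order, and this is an early transition state.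

Does an intermediate interrupt the path, and in what sequence do the new bonds move? Along the path the bonds change in one stage, and along the path C9-S7 changes before O4-C6. How is the motion across the saddle point shared between the two contacts? C9-S7 makes up 64% of the stretching of the two forming bonds in the imaginary mode, and O4-C6 makes up 36% of the stretching of the two forming bonds in the imaginary mode.

Which partner gives electrons? Partner A has given up 0.03 e of charge at the transition state, and partner B has taken up 0.03 e of charge at the transition state. Of the two pairings of frontier orbitals, the gap from the HOMO of partner B to the LUMO of partner A at B3LYP-D3(BJ)/def2-SVP, 6.6 eV, is larger than the gap from the HOMO of partner A to the LUMO of partner B at B3LYP-D3(BJ)/def2-SVP, 4.0 eV.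

Energies now enter: energies are given in electronic energy at ωB97M-V/def2-TZVP//B3LYP-D3(BJ)/def2-SVP in the gas phase and a barrier is counted from the separated molecules, unless something else is named. What does the bending of each partner cost? The electronic distortion energy of partner B at B3LYP-D3(BJ)/def2-SVP in the gas phase, 4.0 kcal/mol, is smaller than that of partner A, 13.5 kcal/mol. Against this stands an electronic interaction energy of -19.4 kcal/mol between the two distorted partners at the transition state at B3LYP-D3(BJ)/def2-SVP in the gas phase.

How high is the barrier? In the calculation, level after level on the same structures (the saddle point and the minima on both sides, from B3LYP-D3(BJ)/def2-SVP), the barrier in electronic energy above the separated molecules in the gas phase reads 3.3 kcal/mol at M06-2X/6-31G(d), 4.8 kcal/mol at ωB97X-D/6-311+G(d,p) and 3.0 kcal/mol at ωB97M-V/def2-TZVP. Where does the step end? The closed ring comes with a -44.4 kcal/mol reaction energy between the separate, relaxed molecules of the two sides, in electronic energy at ωB97M-V/def2-TZVP//B3LYP-D3(BJ)/def2-SVP in the gas phase.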